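`C[C:5](C)=[N+:1]=[N-:6].CCC[C:2](C)=[CH2:8]>>CCC[C@@:2]1(C)[C:5](C)(C)[N:1]=[N:6][CH2:8]1`

`C[C:5](C)=[N+:1]=[N-:6].C[C:2](C1CCC1)=[CH2:8]>>C[C:5]1(C)[N:1]=[N:6][CH2:8][C@@:2]1(C)C1CCC1`

Read from left to right, both reactions drawn here are of one class: each is a 1,3-dipolar cycloaddition of a diazo compound to an alkene.

One group separates the two drawings: the propyl member has a straight propyl chain on C2 of the alkene, and the cyclobutyl member has a cyclobutyl group there, a four-membered carbon ring joined to C2 through one of its carbons. Everything else is shared. The diazo compound in both is a three-atom chain, C5, N1, N6, with two methyl groups on C5, a formal plus charge on N1 and a formal minus charge on N6. The alkene in both has its double bond between C2 and C8: C8 is a methylene end, and C2 carries a methyl group beside the changed group. Two bonds form, C5-C2 and N6-C8, and no bond is drawn as breaking. C5-N1 drops to a single bond, and C2-C8 drops to a single bond. The changed group stands on C2, an atom that gains a bond. Each product is a neutral five-membered ring of C2, C5, N1, N6 and C8, with a double bond between N1 and N6. In it, C2 is bonded to four carbons: C5, C8, the methyl group and the propyl or cyclobutyl group.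

No structure is optimised anew for either level: the geometries are those of B3LYP-D3(BJ)/def2-SVP; at 1.0 kcal/mol or less a gap counts as too close to call; the barriers are given in electronic energy, in the gas phase; the zero of both barriers is the separated molecules. At B3LYP/def2-SVP the calculation gives 23.4 kcal/mol for the propyl member and 25.5 kcal/mol for the cyclobutyl member, a gap of 2.1 kcal/mol with the propyl member as the lower. The propyl member comes to a barrier of 14.2 kcal/mol at B3LYP-D3(BJ)/def2-SVP, the cyclobutyl member to one of 14.1 kcal/mol, a gap of 0.1 kcal/mol: too close to call. The barriers move by -9.2 kcal/mol for the propyl member and by -11.4 kcal/mol for the cyclobutyl member between B3LYP/def2-SVP and B3LYP-D3(BJ)/def2-SVP; with its sign, as the cyclobutyl member's barrier less the propyl member's, the gap reads +2.1 kcal/mol and then -0.1 kcal/mol: a move of 2.2 kcal/mol. With 144 pairs of 164 reactions of this class counted, the sizes of the moves have these medians: 7.4 kcal/mol for a barrier, 0.5 kcal/mol for a gap; for eight of ten gaps the move is 1.2 kcal/mol or less; the order that is called at B3LYP/def2-SVP, in 122 pairs, stands at B3LYP-D3(BJ)/def2-SVP in 115, is turned round in none and is too close to call in 7; this pair is among those counted. With a further pair of the class in view, the gap at B3LYP/def2-SVP stands for the gap at B3LYP-D3(BJ)/def2-SVP, give or take 1.2 kcal/mol in eight cases of ten; the barriers themselves move at least twice as far: 7.4 kcal/mol in the median against 0.5 kcal/mol; none of these numbers says how accurate either level is. Worked on this pair: a move of 2.2 kcal/mol, beyond the allowance of 1.2 kcal/mol; the order of the two is called at B3LYP/def2-SVP and too close to call at B3LYP-D3(BJ)/def2-SVP.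

How often such an estimate holds was counted on some computed cases of the class; for further cases it may hold less often.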